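How high is the barrier when an amino nitrogen adds to an alkyne held by gold? The step runs as follows: `[Au+:3]<-1(<-[C:2](#[C:7]1C)c1ccn([C@H]2[C@H](O)C(Oc3ccc(C#N)cc23)(C)C)c(c1[NH2:5])=[O:6])<-[C:4]1N(CCN1c1c(cc(C)cc1C)C)c1c(C)cc(cc1C)C>>[Au:3]([C:2]1=[C:7](C)[NH2+:5]c2c(n([C@@H]3c4cc(ccc4OC([C@H]3O)(C)C)C#N)ccc21)=[O:6])<-[C:4]1N(c2c(cc(C)cc2C)C)CCN1c1c(cc(C)cc1C)C`. Au3 holds the alkyne C2-C7 side-on, with a methyl group on C7 and a pyridone ring on C2. In the starting complex Au3 holds a dimesityl imidazolidinylidene carbene. The amino nitrogen N5 stands on the ring carbon between the carbon bearing C2 and the carbonyl carbon bearing O6, and the ring nitrogen of the pyridone carries a benzopyran unit with a hydroxyl group, a nitrile and methyl groups. What happens here is the closure of a five-membered ring by a neighbouring heteroatom on a gold-bound alkyne. By the drawing, C7-N5 forms, and Au3-C7 breaks. The origin of both geometries and energies is a neural network potential, OrbMol v2. The complex carries a single positive charge, with no counterion.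

The forecaster saw the structures, the type of step, the method and a remark on the start, but no number. Cationic gold under a strongly donating saturated carbene with mesityl flanks was taken to sit side-on on the alkyne and to pull electron density from it, and with an aryl group on C2 and a methyl group on C7 the forecaster had gold slip toward C2, leaving C7 as the electrophilic carbon that suited attack by N5. It judged N5 a weak nucleophile, its lone pair delocalised into the pyridone ring beside the carbonyl. It also noted that the endo ring closure forced the tethered nitrogen across a rigid aryl-alkyne framework while the alkyne bent strongly, and these points together argued for a moderate barrier despite the activation by gold. With no base present the proton stayed on N5 in its view, giving an ammonium-type nitrogen in a strained, non-aromatic ring that lost the amine conjugation, though it gained a strong gold-vinyl sigma bond at C2 and some hydrogen bonding from N5 to O6. The forecaster reasoned that this balance made the step moderately uphill in the gas phase, and it expected from an uphill step a fairly late saddle point, with the new bond to N5 still unfinished and Au3-C7 stretched as gold slid onto C2.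

OrbMol v2 aims to copy ωB97M-V/def2-TZVPD; a small network taught at that level on similar steps corrected the electronic energies. The energies of the step open the account. Gas-phase electronic energy is meant, counted from the first minimum, save where noted. The calculation returns a 17.3 kcal/mol barrier in electronic energy. The path was followed from a single starting conformer. The guess of 19.0 kcal/mol for the barrier in electronic energy turned out 1.7 kcal/mol too high. The thermal terms come from the potential without the correction. The step then carries a barrier that comes to 19.0 kcal/mol in free energy (298 K, one atmosphere, Grimme's treatment of low modes). The second minimum sits 3.4 kcal/mol below the first in electronic energy. The guess for end minus start in electronic energy, 7.0 kcal/mol, proved 10.4 kcal/mol too high. The electronic energies hold no zero-point energy. In free energy at 298 K the end lies at 1.6 kcal/mol against the start.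

The geometry of the step comes next. At the top of the barrier C7-N5 is 2.31 Å, in the final form 1.52 Å. For C7-N5 at the saddle point the guess was 1.95 Å, 0.36 Å too short. At the top of the barrier Au3-C7 measures 2.82 Å; it is 2.26 Å in the starting form and 3.12 Å in the final form. On Au3-C7 at the saddle point the forecaster offered 2.75 Å, which is 0.07 Å too short. At the metal, the carbene stays on Au3 through C4, and C2 keeps its bond to gold. In the starting form Au3-C2 is 2.26 Å, at the top of the barrier 2.08 Å, in the final form 2.04 Å. C2-C7 runs from 1.23 Å through 1.26 Å at the top of the barrier to 1.34 Å. At the top of the barrier the angle Au3-C2-C7 comes to 112°; it is 74° in the starting form and 134° in the final form. The angle C4-Au3-C2 is 169° both at the top of the barrier and in the final form. N5 keeps H5 in the end form of the drawing, on the new ring that carries the methyl group at C7. In the starting form H5···O6 is 2.2 Å, at the top of the barrier 2.6 Å, in the final form 3.0 Å. The guess of a gain in hydrogen bonding from N5 to O6 did not hold, as this contact lengthens. Just this one step of the cycle was computed.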